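`O=[c:8]1[o:5][c:4](-c2ccc(C3CCC3)cc2)[n:9][s:2]1`

The bonds that have to be broken are C4-O5 and S2-C8, and the bonds whose order changes are C4-N9 and C8-O5, all labelled in the reaction as drawn: `O=[c:8]1[o:5][c:4](-c2ccc(C3CCC3)cc2)[n:9][s:2]1>>O=[C:8]=[O:5].c1cc([C:4]#[N+:9][S-:2])ccc1C1CCC1`. As drawn, from left to right, this step is a loss of carbon dioxide from a 1,3,4-oxathiazol-2-one to a nitrile sulfide. The reactant, `O=[c:8]1[o:5][c:4](-c2ccc(C3CCC3)cc2)[n:9][s:2]1`, is one neutral molecule built around a ring of five atoms. Read around the ring, these are C8, O5, C4, N9 and S2, and S2 closes the ring by its bond to C8. C8 is a carbonyl carbon: it bears an unlabelled oxygen outside the ring, and its two ring neighbours are O5 and S2. C4 stands between O5 and N9 and bears a phenyl ring. That phenyl ring has a cyclobutyl group at the para position, and no atom of either ring carries a label. Written with localised bonds, the five-membered ring has a double bond between C4 and N9. N9 bears no hydrogen, and S2 has N9 and C8 as its two neighbours. The nitrogen-sulfur bond is drawn single on both sides of the arrow. With C4-O5 and S2-C8 broken, the ring is open at two places and divides into two molecules: one holds C8, O5 and the carbonyl oxygen, the other holds C4, N9, S2 and the aryl group. In the carbon dioxide, `O=[C:8]=[O:5]`, C8-O5 rises to a double bond, and C8 bears two doubly bonded oxygens. In the nitrile sulfide, `[S-:2][N+:9]#[C:4]c1ccc(C2CCC2)cc1`, C4-N9 is drawn as a triple bond, N9 carries a formal positive charge, and S2, now a terminal atom, carries a formal negative charge. B3LYP-D3(BJ)/def2-SVP for energies, geometries and harmonic frequencies alike, an ideal gas at 298.15 K and 1 atm; in this class one molecule passes through the saddle point, and barriers count from the reactant at its lowest located minimum. From electronic to Gibbs free energy a barrier adds three changes: zero-point energy, thermal enthalpy, and entropy times minus the temperature. This reaction's barrier: 33.5 kcal/mol in electronic energy, 29.9 kcal/mol in free energy; the correction is -3.6 kcal/mol. By itself the entropy term is -2.1 kcal/mol: on one molecule's way to the saddle point, translation and nearly all rotation stay as they were. Over 197 counted reactions of the class: a median of -3.4 kcal/mol, -4.0 kcal/mol to -2.9 kcal/mol for four in five; here it lies inside that range. A margin of 0.6 kcal/mol around the electronic barrier less 3.4 kcal/mol took in at least four in five of these reactions: keep it for a further reaction. For this reaction the median correction gives 30.1 kcal/mol, the computed barrier 29.9 kcal/mol: a gap of 0.2 kcal/mol, inside the margin. With the geometries unchanged, a better level, ωB97M-V/def2-TZVP, gives this step an electronic barrier of 41.0 kcal/mol.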